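The formyl member: `C[S@:8]([CH2:2][C:9](C=O)=[CH2:1])=[O:5]>>C[S:8][O:5][CH2:1][C:9](C=O)=[CH2:2]`

The 3-(trifluoromethyl)phenyl member: `C[S@:8]([CH2:2][C:9](c1cccc(C(F)(F)F)c1)=[CH2:1])=[O:5]>>C[S:8][O:5][CH2:1][C:9](c1cccc(C(F)(F)F)c1)=[CH2:2]`

Read from left to right, both reactions drawn here are of one class: each is a [2,3]-sigmatropic rearrangement of an allylic sulfoxide or selenoxide (the Mislow-Evans type).

Note to self: start with what stays the same, which is the whole reacting core of the formyl member and the 3-(trifluoromethyl)phenyl member. Each reactant is an allylic methyl sulfoxide. S8 carries a methyl group, the oxygen O5 and the methylene carbon C2. C2 is bonded to C9, and C9 is double-bonded to the terminal methylene carbon C1.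

In both reactions, C1-O5 forms and C2-S8 breaks in the same step. C9-C2 rises to a double bond, C1-C9 drops to a single bond, and S8-O5 drops to a single bond. Going round S8, O5, C1, C9 and C2, the reacting atoms form a ring of five atoms at the transition state.

The one change is the group on C9. The formyl member has a formyl group there, bonded to C9 through its carbon. The 3-(trifluoromethyl)phenyl member has a benzene ring there, with a trifluoromethyl group meta to the point of attachment. C9 belongs to neither the bond that forms nor the bond that breaks; it stands next to both, bonded to C1 and to C2.

Each product is an allylic sulfenate ester. S8 holds its methyl group and is singly bonded to O5, O5 is bonded to C1, and C1 is bonded to C9. C9 now carries C2 as its terminal methylene, alongside its formyl or aryl group.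

Gaps of 1.0 kcal/mol or less are left uncalled; the two barriers have the same kind of zero: the reactant at its lowest located minimum; each structure is the one optimised in the gas phase, with the solvent model added by a single-point calculation; the kind of energy and the level stay the same throughout: electronic energy, at B3LYP-D3(BJ)/def2-SVP.

The formyl member's barrier stands at 13.2 kcal/mol and the 3-(trifluoromethyl)phenyl member's at 13.1 kcal/mol in the gas phase; the gap, 0.1 kcal/mol, is too close to call.

In a conductor-like polarizable continuum model of acetonitrile the barrier is 15.0 kcal/mol for the formyl member and 16.1 kcal/mol for the 3-(trifluoromethyl)phenyl member; the gap is 1.1 kcal/mol, and the lower barrier is the formyl member's.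

The change from the gas phase to the conductor-like model of acetonitrile moves the formyl member's barrier by +1.8 kcal/mol and the 3-(trifluoromethyl)phenyl member's by +3.0 kcal/mol; with its sign, as the 3-(trifluoromethyl)phenyl member's barrier less the formyl member's, the gap reads -0.1 kcal/mol and then +1.1 kcal/mol: a move of 1.2 kcal/mol.

Over 156 counted pairs, made of 125 reactions of this class, a single barrier moves by a median of 2.8 kcal/mol, the gap of a pair by a median of 0.5 kcal/mol, signs left aside; eight of ten gaps stay within 1.2 kcal/mol; 86 of the pairs have a gap that is called in the gas phase: in the conductor-like model of acetonitrile the order is kept in 73 of these, turned round in none and too close to call in 13; this pair is among those counted.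

Turning to a further pair of the class, what the gap is in the gas phase serves as the estimate in the conductor-like model of acetonitrile, and eight of ten stay within 1.2 kcal/mol of that; a barrier by itself moves by 2.8 kcal/mol in the median, at least twice as far as a gap (0.5 kcal/mol); these numbers are on the change of medium alone, not on how true the continuum model is.

This pair's gap moves by 1.2 kcal/mol, within the allowance of 1.2 kcal/mol; and an order that cannot be called in the gas phase is called in the conductor-like model of acetonitrile: the lower barrier is the formyl member's.

How often such an estimate holds was counted on some computed cases of the class; for further cases it may hold less often.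

The def2-SVP basis is too small for the bonds of oxidised sulfur. Outside that comparison, on the same geometries, the more reliable ωB97M-V/def2-TZVP gives gas-phase barriers of 24.2 kcal/mol for the formyl member and 25.4 kcal/mol for the 3-(trifluoromethyl)phenyl member. By those values the formyl member has the lower barrier.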